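`c1ccc([CH:2]=[N+:1]=[N-:9])cc1.FC(F)(F)[C:3]#[CH:5]`

The question is what exchanging the phenyl group on C2 for a dimethylcarbamoyl group does to the ring-forming step with `[CH:5]#[C:3]C(F)(F)F`. Two bonds have to form, C2-C3 and N9-C5, and none breaks outright: C2-N1 drops to a single bond, and C3-C5 goes from triple to double as drawn. For the phenyl member the labelled step is `c1ccc([CH:2]=[N+:1]=[N-:9])cc1.FC(F)(F)[C:3]#[CH:5]>>FC(F)(F)[C:3]1=[CH:5][N:9]=[N:1][C@@H:2]1c1ccccc1`, and for the dimethylcarbamoyl member it is `CN(C)C(=O)[CH:2]=[N+:1]=[N-:9].FC(F)(F)[C:3]#[CH:5]>>CN(C)C(=O)[C@H:2]1[N:1]=[N:9][CH:5]=[C:3]1C(F)(F)F`. C2, the carbon of the diazo unit, bonds to C3, the alkyne carbon that holds the trifluoromethyl group. N9, the terminal nitrogen, bonds to C5, the alkyne carbon that holds hydrogen. Each product has a five-membered ring made of C2, N1, N9, C5 and C3.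

The phenyl group of `[N-:9]=[N+:1]=[CH:2]c1ccccc1` and the dimethylcarbamoyl group of `CN(C)C(=O)[CH:2]=[N+:1]=[N-:9]` both stand directly on C2, an atom of the new bond C2-C3. N9 lies two bonds from C2, through N1. What does the exchange do to the barrier, and does it reach one new bond differently from the other?

What follows is electronic energy at ωB97M-V/def2-TZVP on geometries from B3LYP-D3(BJ)/def2-SVP in the gas phase wherever nothing else is named, with each barrier counted from the separated molecules. In the calculation, going from the phenyl member to the dimethylcarbamoyl member raises the barrier in electronic energy above the separated molecules at ωB97M-V/def2-TZVP//B3LYP-D3(BJ)/def2-SVP in the gas phase by 3.5 kcal/mol, from 10.2 kcal/mol to 13.7 kcal/mol.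

The transition states come next. In both members the reacting atoms form a ring of five atoms there, and in the transition state of the dimethylcarbamoyl member the amide carbonyl group is s-cis to the reacting C2-N1 double bond. By bond order is meant the Wiberg bond order in the IAO basis, at B3LYP-D3(BJ)/def2-SVP. Where on the path does each saddle point lie? Computed progress places it plainly: the transition state is early in both members. The bond to ask about is C2-C3, on the atom that carries the group, and then N9-C5, the other new bond. How far has each come in the two members? On this, the two members are about the same in the mean share of their change in bond order that the two forming bonds have made, the share of its change in bond order that C2-C3 has made, the share of its change in bond order that N9-C5 has made and the synchronicity, all at the transition state. And how do the two new bonds stand to each other in the phenyl member? Here at the transition state of the phenyl member, C2-C3 and N9-C5 are about equally far along.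

Where does the step end? For the two products, the reaction energy in electronic energy between the separate, relaxed molecules of the two sides at ωB97M-V/def2-TZVP//B3LYP-D3(BJ)/def2-SVP in the gas phase for the phenyl member, -57.7 kcal/mol, is lower than that for the dimethylcarbamoyl member, -53.3 kcal/mol.

For the method that supplied the geometries, the barrier in electronic energy above the separated molecules at B3LYP-D3(BJ)/def2-SVP in the gas phase for the dimethylcarbamoyl member, 8.3 kcal/mol, is higher than that for the phenyl member, 6.4 kcal/mol.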